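`C/[CH:8]=[CH:6]/[CH:1]=[CH2:5].N#C[C:2]#[C:9]C#N>>C[C@H:8]1[CH:6]=[CH:1][CH2:5][C:2](C#N)=[C:9]1C#N`

`COC/[CH:8]=[CH:6]/[CH:1]=[CH2:5].N#C[C:2]#[C:9]C#N>>COC[C@H:8]1[CH:6]=[CH:1][CH2:5][C:2](C#N)=[C:9]1C#N`

The two reactions shown share their class: either one, taken from left to right as drawn, is a Diels-Alder reaction with an alkyne as the dienophile.

Both reactions have the same alkyne on the left-hand side: C2 and C9 are joined by a triple bond, and each of these two atoms carries one cyano group. Beside it stands an open-chain diene, in which C5-C1 and C6-C8 are double bonds, C1-C6 is a single bond, and C5 is a methylene end. The right-hand side of each reaction holds one molecule, with a six-membered ring made up of C5, C1, C6, C8, C9 and C2. This ring contains two bonds absent from the left-hand side: C5-C2 forms and C8-C9 forms. C5-C1 drops to a single bond, C6-C8 drops to a single bond, C1-C6 rises to a double bond, and C2-C9 drops to a double bond. No bond between labelled atoms is gone entirely. The one group that is changed is the group on C8: a methyl group in the methyl member, a methoxymethyl group in the methoxymethyl member. On the left-hand side it is bonded directly to C8, the diene end opposite C5. On the right-hand side it is bonded directly to C8 as a ring atom, next to C6 and C9.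

The four reaction energies are computed at B3LYP-D3(BJ)/def2-SVP for the gas phase; structures are not part of the comparison: reactants and products are those of B3LYP-D3(BJ)/def2-SVP, and so are the harmonic frequencies; both reaction energies are defined alike: the difference between the separate, relaxed molecules of the two sides, with the left-hand side subtracted; which member has the lower, that is the more negative, reaction energy is said only for differences above 1.0 kcal/mol; each free energy is that of ideal gases at 1 atm and 298.15 K; where two molecules become one, the free motion of two is traded for vibration in one, and the entropy so lost puts the reaction energy in free energy above the electronic one.

In electronic energy the methyl member shows a reaction energy of -65.2 kcal/mol, the methoxymethyl member one of -66.5 kcal/mol; the methoxymethyl member's reaction energy is the lower of the two, by 1.3 kcal/mol.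

The methyl member's reaction energy in free energy amounts to -48.7 kcal/mol, the methoxymethyl member's to -50.1 kcal/mol, so that the methoxymethyl member lies 1.4 kcal/mol lower.

Subtracting the methyl member's reaction energy from the methoxymethyl member's gives the energy of a formal exchange: the methoxymethyl member's reaction forwards, the methyl member's backwards.

On going from electronic energy to free energy the reaction energy of the methyl member shifts by +16.5 kcal/mol, the one of the methoxymethyl member by +16.4 kcal/mol; the difference was -1.3 kcal/mol and becomes -1.4 kcal/mol: a change of 0.1 kcal/mol.

In this class, where 67 pairs of 89 reactions are counted, one reaction energy shifts by 16.5 kcal/mol and a pair's difference by 0.4 kcal/mol (median sizes); in eight pairs out of ten the difference changes by 0.6 kcal/mol at most; a lower member is named in electronic energy in 53 pairs; in free energy that member stays lower in 51, gives way in none, and the call is too close in 2; that count includes this pair.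

On a further pair from this class, take the difference as it stands in electronic energy and use that value in free energy: eight pairs out of ten stay within 0.6 kcal/mol; in 51 of the 53 ranked pairs the lower member stays the same; one reaction energy alone shifts by 16.5 kcal/mol in the median, at least double the 0.4 kcal/mol of a difference; agreement between the two settings is counted; the accuracy of the harmonic treatment is a separate matter.

This pair: a change of 0.1 kcal/mol in the difference, within the 0.6 kcal/mol that covers eight pairs in ten; and the methoxymethyl member keeps the lower reaction energy from electronic energy to free energy.

How often such an estimate holds was counted on some computed cases of the class; for further cases it may hold less often.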